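In `N[c:1]1o[cH:6][c:2](O)[c:8]1O>>N[C@:1]12O[C@H:6]1[C:2](O)=[C:8]2O`, the one bond to be made is C1-C6, and none has to be broken; C1-C8, C8-C2 and C2-C6 change in order. The steps of its class are taken from two public data sets and computed anew: those in which the same pattern of bonds between the same elements forms, breaks and changes in order.

What is the starting molecule? It is a neutral furan, a five-membered ring of one oxygen and four carbons. Going round the ring from the oxygen, the carbons run C1, C8, C2, C6, and C6 closes back to the oxygen. Written with localised bonds, the ring has two double bonds, C1-C8 and C2-C6, joined by the single bond C8-C2.

What sits at the reacting atoms? C1 carries the amino group and the ring oxygen. C8 and C2 each carry a hydroxyl group. C6 carries the one hydrogen on the ring and is also bonded to the ring oxygen. C1 and C6 are therefore the two carbons flanking that oxygen, and the new bond joins them directly.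

How do the bonds of the ring rearrange? C1-C6 forms across the ring. C1-C8 drops to a single bond, C8-C2 rises to a double bond, and C2-C6 drops to a single bond. The step is an isomerisation within one molecule: no atom enters or leaves, and each substituent stays on its carbon.

What is new in the product? The furan ring is gone, and the C1-C6 bond is shared by two new rings. One is a three-membered ring of C1, C6 and the oxygen; the other is a four-membered ring of C1, C6, C2 and C8. C1 and C6 are now saturated stereocentres, and the hydroxyl-bearing C2 and C8 are joined by the double bond of the four-membered ring.

On geometries from B3LYP-D3(BJ)/def2-SVP throughout: electronic energies in the gas phase, with barriers from the minimum at the reactant end of the path. This step's barrier reads 78.1 kcal/mol at M06-2X/def2-TZVP and 77.0 kcal/mol at ωB97M-V/def2-TZVP, a move by -1.1 kcal/mol. Eight of ten of the 59 steps of its class computed alike show a move between -2.1 kcal/mol and -0.6 kcal/mol, with a median of -1.2 kcal/mol: this step lies inside that span. In eight of ten or more of these steps the class's median, added to the barrier at M06-2X/def2-TZVP, gave the barrier at ωB97M-V/def2-TZVP to within 0.9 kcal/mol: on a next step of the class computed alike allow for that much. For this step the sum is 76.9 kcal/mol and the barrier at ωB97M-V/def2-TZVP 77.0 kcal/mol: 0.1 kcal/mol apart, within the allowance; without the median added the miss is 1.1 kcal/mol; this step is itself among the 59 steps counted.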